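`CC(=O)[N-:1]/[N+:2](C)=[N:6]/C.CO/[CH:9]=[CH:8]/C`

N6-C9 and N1-C8: are these the bonds to be made, and does any bond have to break, in the reaction `CC(=O)[N-:1]/[N+:2](C)=[N:6]/C.CO/[CH:9]=[CH:8]/C>>CO[C@@H:9]1[N:6](C)[N:2](C)[N:1](C(C)=O)[C@H:8]1C`?

As drawn, from left to right, this step is a 1,3-dipolar cycloaddition of an azimine to an alkene.

What are the two molecules? The azimine is a chain of three nitrogens. N1 carries an acetyl group and the formal negative charge, N2 carries a methyl group and the formal positive charge, and N6, joined to N2 by a double bond, carries a methyl group. The alkene has its double bond between C8 and C9. C9 bears a methoxy group and a hydrogen, C8 bears a methyl group and a hydrogen, and the methoxy and methyl groups stand trans across the double bond.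

Which bonds change as drawn? Two bonds form, N6-C9 and N1-C8, and none breaks. N6-N2 drops to a single bond, and C9-C8 drops to a single bond.

What is new in the product? It is a five-membered ring of three nitrogens in a row and two carbons, and it carries no formal charge. C9 now bears N6 beside its methoxy group and hydrogen, and C8 bears N1 beside its methyl group and hydrogen. N1 has the acetyl group and two ring bonds.

In this class two molecules meet at the saddle point; level, geometries and harmonic frequencies: B3LYP-D3(BJ)/def2-SVP; ideal gases, 298.15 K, 1 atm each; barriers count from the separated molecules. To reach a free energy of activation the electronic barrier is corrected for zero-point energy, for thermal enthalpy and, through minus the temperature times its change, for entropy. This step's barrier is 7.1 kcal/mol in electronic energy and 22.8 kcal/mol in free energy: a correction of +15.7 kcal/mol. At the saddle point the two partners travel and tumble as one body; the free motion that is lost shows in the entropy term, +15.2 kcal/mol by itself. In the 198 steps counted for this class the median correction is +15.4 kcal/mol, four in five from +14.1 kcal/mol to +16.4 kcal/mol; this step's correction lies inside that range. For a further step of the class: its electronic barrier plus 15.4 kcal/mol, margin 1.3 kcal/mol: enough in at least four of five counted steps. This step's own sum, 22.5 kcal/mol, misses the computed 22.8 kcal/mol by 0.3 kcal/mol: inside the margin.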